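`C[O:5][C:4](=O)/[N:3]=[C:8](/C)O`

Which bonds change in this step, how far apart do its barriers lie in two kinds of calculation, and what should I allow for on a next step of its class?

Begin with N3 of the reactant, which stands between two carbons: C4, bearing a carbonyl oxygen and the methoxy oxygen O5, and C8, bearing a methyl group and a hydroxyl group. Drawn in full, the step is `C[O:5][C:4](=O)/[N:3]=[C:8](/C)O>>C[O:5][C:8](C)(O)[N:3]=[C:4]=O`. By its class are meant the steps of two public data sets, computed anew, that share its pattern of bonds formed, broken and changed in order between the same elements.

Read the reactant along its chain. N3 is joined to C4 by a single bond and to C8 by a double bond. The reactant is an open chain with no ring as drawn, and the four reacting atoms lie along it in the order O5, C4, N3, C8. One molecule stands on each side of the arrow, so the change takes place within that molecule. O5 is bonded to C4 and has no bond to C8 in the reactant.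

Now take the bonds one at a time. C8-O5 forms, and the methoxy oxygen becomes attached to C8. C4-O5 breaks, and C4 keeps its carbonyl oxygen. C8-N3 drops to a single bond. C4-N3 rises to a double bond. So one bond forms, one breaks, and two change their order. At the saddle point, O5, C4, N3 and C8 form a ring of four atoms. The methyl group stays on O5, and the hydroxyl hydrogen stays on its oxygen.

What is new in the product is an isocyanate group, with C4 doubly bonded to both N3 and its oxygen, and a C8 that bears four singly bonded neighbours: O5, the hydroxyl oxygen, the methyl carbon and N3.

Geometries from B3LYP-D3(BJ)/def2-SVP; on them electronic energies in the gas phase, barriers from the minimum at the reactant end of the path. The barrier of this step: 39.7 kcal/mol at B3LYP/def2-SVP; 38.4 kcal/mol at B3LYP-D3(BJ)/def2-SVP; the move, -1.3 kcal/mol. In its class, 72 steps computed alike, the same change comes to -0.7 kcal/mol in the median and to between -1.3 kcal/mol and -0.2 kcal/mol in eight of ten: this step lies at the lower edge of that span. What to allow for on a next step of this class computed alike: 0.6 kcal/mol around the barrier at B3LYP/def2-SVP with the class's median added, as in eight of ten or more of these steps. For this step the sum is 39.0 kcal/mol and the barrier at B3LYP-D3(BJ)/def2-SVP 38.4 kcal/mol: 0.6 kcal/mol apart, within the allowance; with nothing added the two barriers lie 1.3 kcal/mol apart; this step is one of the 72 steps counted.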